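The first molecule, `COC(=O)[c:2]1[cH:6][cH:8]o[cH:1]1`, is a five-membered ring with one oxygen atom and four carbon atoms. C1 and C8 are the two ring carbons joined to that oxygen. C2, the neighbour of C1, carries the methyl ester group, while C6 and C8 carry hydrogen. The second molecule, `C[N:7]=[O:9]`, holds a double bond between N7 and O9, and N7 bears a methyl group.

Which bonds must change? C8-N7 forms and C1-O9 forms. N7-O9 drops to a single bond. In the product `COC(=O)[C:2]1=[CH:6][C@@H:8]2O[C@H:1]1[O:9][N:7]2C` the ring oxygen bridges C1 and C8, and the ester group stays on C2. The reacting atoms make a ring of six at the transition state, which is endo.

How high would one put the barrier from the structures alone? The forecaster reasoned that the ester group would draw electron density out of the ring and so make it a weaker partner. The forecaster thought that this should push the barrier up. It reasoned also that the nitrogen-oxygen double bond would be weak and easy to open. The forecaster argued that the endo arrangement would bring some cost from the methyl group on nitrogen.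

What of the reaction energy? The forecaster reasoned that two new single bonds would be paid for with one weak double bond and the ring's delocalisation. It thought that the ester group would stay conjugated in the product. The forecaster judged that the remaining nitrogen-oxygen single bond would be weak, and it expected a release of energy.

Before any number, the convention: what follows is electronic energy at ωB97M-V/def2-TZVP on geometries from B3LYP-D3(BJ)/def2-SVP in the gas phase wherever nothing else is named, with each barrier counted from the separated molecules. For the saddle point the calculation finds a 19.7 kcal/mol barrier in electronic energy above the separated molecules at ωB97M-V/def2-TZVP//B3LYP-D3(BJ)/def2-SVP in the gas phase. On this height, the blind forecast of 17.0 kcal/mol for the barrier in electronic energy above the separated molecules at ωB97M-V/def2-TZVP//B3LYP-D3(BJ)/def2-SVP in the gas phase came out 2.7 kcal/mol too low.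

The product side comes with a reaction energy in electronic energy between the separate, relaxed molecules of the two sides at ωB97M-V/def2-TZVP//B3LYP-D3(BJ)/def2-SVP in the gas phase that comes to -5.9 kcal/mol. The blind forecast of -10.0 kcal/mol for the reaction energy in electronic energy between the separate, relaxed molecules of the two sides at ωB97M-V/def2-TZVP//B3LYP-D3(BJ)/def2-SVP in the gas phase came out 4.1 kcal/mol too low.

What does the same saddle point look like in other kinds of energy? With vibrations included, going from electronic energy to electronic energy with zero-point energy at B3LYP-D3(BJ)/def2-SVP in the gas phase raises the barrier, counted from the separated molecules, by 2.2 kcal/mol. Next comes a 20.8 kcal/mol barrier in enthalpy above the separated molecules at ωB97M-V/def2-TZVP//B3LYP-D3(BJ)/def2-SVP in the gas phase.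

Then the free energy: going from electronic energy to free energy (harmonic, 1 atm) at B3LYP-D3(BJ)/def2-SVP in the gas phase raises the barrier, counted from the separated molecules, by 15.3 kcal/mol. The computed value is a 35.0 kcal/mol barrier in free energy (harmonic, 1 atm) above the separated molecules at ωB97M-V/def2-TZVP//B3LYP-D3(BJ)/def2-SVP in the gas phase.

How are soft vibrations handled? In the treatment after Grimme, the entropy of each vibration lies between that of a harmonic oscillator and that of a free rotor, closer to the rotor the softer the vibration, while zero-point energy and enthalpy stay harmonic.

Treated in this way, the saddle point stands at a 35.3 kcal/mol barrier in free energy (low modes after Grimme, 1 atm) above the separated molecules at ωB97M-V/def2-TZVP//B3LYP-D3(BJ)/def2-SVP in the gas phase.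

What remains is the standard state, and there the result is a 33.4 kcal/mol barrier in free energy (low modes after Grimme, 1 M) above the separated molecules at ωB97M-V/def2-TZVP//B3LYP-D3(BJ)/def2-SVP in the gas phase.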